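What path does the step `CC(C)(c1ccc(Br)cc1)[C:6]#[CH:1].C[S:5][OH:3]>>CC(C)(c1ccc(Br)cc1)[C:6](=[CH2:1])[S@:5](C)=[O:3]` take, how high is its barrier, and in what sequence do its bonds change?

The terminal carbon C1 of the triple bond bears one hydrogen, and the internal carbon C6 bears a quaternary carbon that carries two methyl groups and a bromophenyl ring. In the partner, S5 bears a methyl group and O3, and O3 bears H3. The drawing has two bonds forming, C1-H3 and C6-S5, and one breaking, O3-H3, and it puts S5 on C6 with O3 still on S5. The step drawn here, read from left to right, is a syn addition of a sulfenic acid to an alkyne over five centres, giving the vinyl sulfoxide.

The forecaster reasoned that nothing would carry a charge along the way and that one transition state would do, so it expected a single smooth stage. The forecaster reasoned that the substituent on C6 would stand where S5 must approach and would push the barrier up. It reasoned that the cyclic arrangement and the loosening of O3-H3 would add to that cost. The forecaster argued that the lone pair on S5 would drive the reaction by engaging the triple bond. It inferred that H3 would move only once C1 had gained carbanion-like character, so C6-S5 should change before O3-H3. The forecaster expected a central transition state, midway between the reactant and the product.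

For the calculation, energies are given in electronic energy at B3LYP-D3(BJ)/def2-SVP in the gas phase, unless something else is named, and a barrier is counted from the complex of the two partners. Charges are IAO charges and bond orders are Wiberg bond orders in the IAO basis.

How many stages does the path have? The blind forecast that the path would run in one stage holds: the path runs in one stage.

Take C1-H3, C6-S5 and O3-H3: 1% into the stretch of the path in which the bonds change, the electronic energy at B3LYP-D3(BJ)/def2-SVP in the gas phase stands at 5.5 kcal/mol above the complex of the two partners; C1-H3 is 1.91 Å long (bond order 0.07), C6-S5 is 2.85 Å long (0.06), O3-H3 is 0.98 Å long (0.80).

Where does the transition state lie? The transition state comes at 55% of the stretch of the path in which the bonds change. As for its character, the blind forecast that the transition state would be central holds: the three forming and breaking bonds have made 41% of their change in bond order at the transition state, on average: by that measure (under 40% early, over 60% late) it is central; where it lies on the way, in per cent of the stretch, is another measure. At the saddle point the atoms to look at are H3 and S5: 55% into the stretch of the path in which the bonds change, the electronic energy at B3LYP-D3(BJ)/def2-SVP in the gas phase stands at 15.1 kcal/mol above the complex of the two partners; C1-H3 is 1.46 Å long (bond order 0.36), C6-S5 is 2.37 Å long (0.39), O3-H3 is 1.15 Å long (0.52). At 55% of that stretch the path is not yet at its end: the energy there lies 30.9 kcal/mol above the minimum at the product end of the path. The step has a reaction energy in electronic energy between the minima at the two ends of the path at B3LYP-D3(BJ)/def2-SVP in the gas phase that comes to -15.8 kcal/mol.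

How high is the barrier? The calculation gives a barrier of 18.2 kcal/mol in electronic energy above the complex of the two partners at ωB97M-V/def2-TZVP//B3LYP-D3(BJ)/def2-SVP in the gas phase. The path itself has a barrier of 15.1 kcal/mol in electronic energy above the complex of the two partners at B3LYP-D3(BJ)/def2-SVP in the gas phase. The blind forecast of 27.0 kcal/mol for the barrier in electronic energy above the complex of the two partners at B3LYP-D3(BJ)/def2-SVP in the gas phase came out 11.9 kcal/mol too high.

Do the bonds change together or one after the other? Along the path O3-H3 and C1-H3 change together. For the sequence of C6-S5 and O3-H3, the blind forecast that C6-S5 would change before O3-H3 along the path stays open: the calculation does not settle it.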